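`COC(=O)[N:6]=[N+:8]=[N-:7].COC(=O)CN1C(=O)[CH:4]=[CH:5]C1=O`

The bonds to be made, N6-C4 and N7-C5, stand in the reaction as drawn, `COC(=O)[N:6]=[N+:8]=[N-:7].COC(=O)CN1C(=O)[CH:4]=[CH:5]C1=O>>COC(=O)CN1C(=O)[C@@H:4]2[N:6](C(=O)OC)[N:8]=[N:7][C@@H:5]2C1=O`. Both new bonds join an end of the azide unit to an alkene carbon. N6-N8 drops to a single bond, and C4-C5 drops to a single bond. N6 carries a methoxycarbonyl group, N8 is the middle atom of the azide unit, and N7 is its terminal atom. C4 and C5 belong to a five-membered ring with two carbonyl groups, and the product has a second five-membered ring, made up of C4, N6, N8, N7 and C5, fused to it. As drawn, from left to right, this step is a 1,3-dipolar cycloaddition of an azide to an alkene.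

The saddle point of this step, where the reacting atoms form a ring of five atoms, and the minima on both sides were optimised at B3LYP-D3(BJ)/def2-SVP in the gas phase. Every other level in this account is a single point on those structures. How high is the barrier at each level, what is the reaction energy, and how far does each barrier stand from the one at the level of the optimisation? What follows is electronic energy at B3LYP-D3(BJ)/def2-SVP in the gas phase, with each barrier counted from the separated molecules, wherever nothing else is named. The optimisation itself yields a barrier that comes to 7.4 kcal/mol in electronic energy above the separated molecules at B3LYP-D3(BJ)/def2-SVP in the gas phase.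

The first single point on these structures returns a barrier that comes to 18.2 kcal/mol in electronic energy above the separated molecules at B3LYP/6-31G(d)//B3LYP-D3(BJ)/def2-SVP in the gas phase. Another basis set then brings a barrier that comes to 18.4 kcal/mol in electronic energy above the separated molecules at B3LYP/def2-SVP//B3LYP-D3(BJ)/def2-SVP in the gas phase. The next functional in the series delivers a barrier that comes to 15.3 kcal/mol in electronic energy above the separated molecules at M06-2X/6-311+G(d,p)//B3LYP-D3(BJ)/def2-SVP in the gas phase. The last functional appears with two basis sets, and the first of these delivers a barrier that comes to 16.0 kcal/mol in electronic energy above the separated molecules at ωB97X-D/6-311+G(d,p)//B3LYP-D3(BJ)/def2-SVP in the gas phase. The second of them carries a barrier that comes to 19.9 kcal/mol in electronic energy above the separated molecules at ωB97X-D/def2-TZVP//B3LYP-D3(BJ)/def2-SVP in the gas phase.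

The product side poses the same question, taken in the same order. For the optimisation itself the calculation finds a reaction energy of -26.6 kcal/mol in electronic energy between the separate, relaxed molecules of the two sides at B3LYP-D3(BJ)/def2-SVP in the gas phase. The first single point has a reaction energy of -16.9 kcal/mol in electronic energy between the separate, relaxed molecules of the two sides at B3LYP/6-31G(d)//B3LYP-D3(BJ)/def2-SVP in the gas phase. Its companion with the other basis set has a reaction energy of -16.2 kcal/mol in electronic energy between the separate, relaxed molecules of the two sides at B3LYP/def2-SVP//B3LYP-D3(BJ)/def2-SVP in the gas phase. Next stands a reaction energy of -26.7 kcal/mol in electronic energy between the separate, relaxed molecules of the two sides at M06-2X/6-311+G(d,p)//B3LYP-D3(BJ)/def2-SVP in the gas phase. The last functional brings, with its first basis set, a reaction energy of -26.6 kcal/mol in electronic energy between the separate, relaxed molecules of the two sides at ωB97X-D/6-311+G(d,p)//B3LYP-D3(BJ)/def2-SVP in the gas phase. With its second basis set the computed value is a reaction energy of -22.5 kcal/mol in electronic energy between the separate, relaxed molecules of the two sides at ωB97X-D/def2-TZVP//B3LYP-D3(BJ)/def2-SVP in the gas phase.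

How far, then, does each barrier stand from the one of the optimisation? For the first single point, going from B3LYP-D3(BJ)/def2-SVP to B3LYP/6-31G(d)//B3LYP-D3(BJ)/def2-SVP, in electronic energy in the gas phase, raises the barrier, counted from the separated molecules, by 10.8 kcal/mol. With the other basis set, going from B3LYP-D3(BJ)/def2-SVP to B3LYP/def2-SVP//B3LYP-D3(BJ)/def2-SVP, in electronic energy in the gas phase, raises the barrier, counted from the separated molecules, by 11.0 kcal/mol. For the next functional in the series, going from B3LYP-D3(BJ)/def2-SVP to M06-2X/6-311+G(d,p)//B3LYP-D3(BJ)/def2-SVP, in electronic energy in the gas phase, raises the barrier, counted from the separated molecules, by 7.9 kcal/mol. For the last functional with its first basis set, going from B3LYP-D3(BJ)/def2-SVP to ωB97X-D/6-311+G(d,p)//B3LYP-D3(BJ)/def2-SVP, in electronic energy in the gas phase, raises the barrier, counted from the separated molecules, by 8.6 kcal/mol. With its second basis set, going from B3LYP-D3(BJ)/def2-SVP to ωB97X-D/def2-TZVP//B3LYP-D3(BJ)/def2-SVP, in electronic energy in the gas phase, raises the barrier, counted from the separated molecules, by 12.5 kcal/mol.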